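Drawn as `C/[N:6]=[C:5](N)/[N:10]=[C:1](/C)[C:7]#N>>C[N:6]([C:7]#N)[C:5](N)=[N+:10]=[C-:1]C`, the first reaction stands in this discussion beside the second reaction, drawn as `CO[C:9](=O)/[N:11]=[N:2]\C(C)[CH3:8]>>CO/[C:9]([O-])=[N:11]/[N@H+:2]1[C@H](C)[CH2:8]1`. How close to each other lie the barriers of the cyano shift from carbon to nitrogen and of the ring closure in the azo ester, at the two ends of the series that runs from electronic energy to free energy?

The reactant of the first reaction is an open chain with no ring in it. A methyl group stands at one end, on N6. N6 is doubly bonded to C5, C5 bears an amino group and is singly bonded to N10, and N10 is doubly bonded to C1. C1 carries a second methyl group and the cyano group, whose carbon is C7. Read along the chain, double and single bonds alternate across N6, C5, N10 and C1, and C5 is a carbon with three nitrogens around it.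

The product side shows what moves. C7 now sits on N6, so N6-C7 forms and C1-C7 breaks. The triple bond between C7 and its nitrogen is drawn on both sides of the arrow, so the cyano group travels whole, from C1 at one end of the four-atom segment to N6 at the other. The double bonds shift in answer. C5-N6 drops to a single bond and C5-N10 rises to a double bond, and N10 ends with two double bonds, one on either side of it. N6 ends with three single bonds, to its methyl group, to C5 and to the cyano carbon. What stands at the end that was absent at the start is a pair of formal charges: N10 is drawn with a plus charge and C1, which keeps its methyl group alone, with a minus charge. Every hydrogen stays where it was, on the amino group and the two methyl groups.

The second reaction starts from a methyl ester built on an azo unit. C9 carries the methoxy group and a carbonyl oxygen and is joined to N11, N11 is doubly bonded to N2, and N2 carries an isopropyl group. C8 is one of the two methyl carbons of that isopropyl group, and H8 is one of the three hydrogens on C8. Three bonds form or break here. C8-H8 breaks, N2-H8 forms and C8-N2 forms, so H8 passes from C8 to N2, and C8 itself ends bonded to N2 as well. The product holds a three-membered ring of one nitrogen and two carbons. Its members are N2, C8, now a methylene group, and the former methine carbon, which keeps the other methyl group. N2 ends with four bonds, to the former H8, to both ring carbons and to N11, and is drawn with a plus charge. At the ester end the bonds shift as well: N11-N2 drops to a single bond and C9-N11 rises to a double bond. The oxygen that began doubly bonded to C9 ends singly bonded with a minus charge, and the methoxy group stays on C9. Two stereocentres are drawn in the product, at N2 and at the ring carbon with the methyl group; the reactant has none.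

Laid side by side, the two drawings share several features. Each has nine heavy atoms, and in each every atom on the left of the arrow returns on the right. Each stays neutral overall and ends with a plus charge on a nitrogen and a minus charge elsewhere in the same molecule. In each, the nitrogen that takes up the new bond begins in a double bond and ends with single bonds alone, and a double bond moves one position along the chain. The drawings part on other points. The first reaction moves a cyano group and remains an open chain; the second reaction moves a hydrogen atom and builds a ring. The first reaction holds carbon, nitrogen and hydrogen alone, the second reaction oxygen as well. The minus charge of the first product rests on carbon, that of the second product on oxygen.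

Read across the two drawings, one or more of the bonds that form or break in the second reaction end at a hydrogen atom, in the first reaction none does; both start from one molecule and end as one; the two are paired because their electronic barriers lie within 5.0 kcal/mol, their heavy atoms within three, they share no molecule and are not of one class. Each arrow stands for one step through one saddle point, and the calculation follows both.

Each barrier is counted from the minimum at the reactant end of the path; all stand at ωB97M-V/def2-TZVP on geometries from B3LYP-D3(BJ)/def2-SVP in the gas phase. Temperature 298.15 K; zero-point and thermal terms from a frequency calculation at B3LYP-D3(BJ)/def2-SVP.

The first reaction's barrier in kcal/mol: electronic energy 57.6; with zero-point energy 56.4; enthalpy 56.2; free energy (harmonic, 1 atm) 56.7; free energy (low modes after Grimme, 1 M) 56.6.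

For the second reaction, in kcal/mol: 58.6 in electronic energy, 55.5 with zero-point energy, 55.1 as an enthalpy, 56.1 as a free energy (harmonic, 1 atm), 55.9 as a free energy (low modes after Grimme, 1 M).

Both reactants are drawn with every atom uncharged. Moving the standard state from 1 atm to 1 M leaves both free-energy barriers as they are: in each reaction one species goes in and one saddle point comes out. The low modes' treatment after Grimme moves the first reaction's barrier by -0.1 and the second's by -0.2 kcal/mol in the last step, apart from the standard state.

The two barriers lie within 1.0 kcal/mol of each other at both ends of the series, in electronic energy and in free energy (low modes after Grimme, 1 M). Zero-point energy changes the first reaction's barrier less the second's by +1.9, the step to enthalpy by +0.2, the step to free energy by -0.5 and the last step by +0.1 kcal/mol: +1.7 kcal/mol in all, from -1.0 kcal/mol in electronic energy to +0.7 kcal/mol in free energy (low modes after Grimme, 1 M); a plus raises the first reaction's barrier against the second's. Of the four steps zero-point energy moves the gap most; among pairs of this kind (a hydrogen at the changing bonds in one reaction alone; both from one molecule to one) drawn as this one is, computed alike, in which one step leads at all, it is that step in 74 of every 100. With zero-point energy the second reaction's barrier changes by -3.1 and the first reaction's by -1.2 kcal/mol: the lower step, by 1.9 kcal/mol, is the second reaction's.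

C8-H8 sits on one methyl group of the isopropyl substituent on N2 in the second reaction. The first reaction has eight modes above 2,500 cm-1 in the reactant and eight at the saddle point; the second has ten and nine; in both the first count equals the number of bonds to hydrogen atoms; in the second reaction one bond to hydrogen breaks, C8-H8, and one such mode is missing at the saddle point; in the first reaction none breaks and none is missing. With the bonds to hydrogen on the two drawings taken apart from everything else, of the two zero-point steps the modes above 2,500 cm-1 give +0.1 in the first reaction and -4.0 kcal/mol in the second, 4.1 kcal/mol apart, the lower in the second reaction; all other modes together give -1.3 in the first and +0.9 kcal/mol in the second. For the cyano shift and the ring closure as a pair, as in 79 of 100 pairs of this kind, the reaction with a hydrogen among the atoms whose bonds form or break has the lower zero-point step; this share is counted over all pairs of the kind, and asks only which zero-point step is the lower. Stretches of bonds to hydrogen make up the modes above 2,500 cm-1; the second reaction's saddle point has one such stretch fewer than the reactant, that of the bond to hydrogen that breaks, and that stretch's zero-point energy comes off the barrier; of the 4.1 kcal/mol that the modes above 2,500 cm-1 put between the two zero-point steps, all other modes together take back 2.2 kcal/mol.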